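What happens to the atoms in the step `[N-:7]=[N+:9]=[O:6].COC(=O)C1=CC(=O)[CH:8]=[CH:4]C1=O>>COC(=O)C1=CC(=O)[C@@H:8]2[N:7]=[N:9][O:6][C@@H:4]2C1=O`, and where does this step stand in its class?

O6-C4 and N7-C8 are the new bonds to be made; C4-C8 drops to a single bond, and O6-N9 drops to a single bond. The step drawn here, read from left to right, is a 1,3-dipolar cycloaddition of nitrous oxide to an alkene.

On the left stands nitrous oxide, an open chain of three atoms, N7, N9 and O6, drawn with a negative formal charge on the terminal N7 and a positive formal charge on the central N9. Its partner is a six-membered carbon ring with two ketone groups facing each other across the ring and two ring double bonds between them. One of those double bonds joins C4 and C8, each of which carries one hydrogen. The other bears a methyl ester group on one of its carbons. C4 is bonded to the ketone carbon next to that ester-bearing carbon, while C8 is bonded to the other ketone carbon.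

On the right stands a single molecule, a bicycle in which a five-membered ring shares one edge with a six-membered ring. The new ring runs O6, N9, N7, C8, C4 and back to O6, and the shared edge is C4-C8. N7 and N9 are joined by a double bond, and the product carries no formal charges. C4 bears O6, one hydrogen and a ketone carbon; C8 bears N7, one hydrogen and the other ketone carbon, and both are drawn as stereocentres with a defined configuration.

Reaction energies are differences between the separate, relaxed molecules of the two sides; the comparison is of electronic energies in the gas phase; both levels are run on one set of geometries, from B3LYP-D3(BJ)/def2-SVP. This step's reaction energy is 8.9 kcal/mol at B3LYP/def2-SVP and 4.0 kcal/mol at B3LYP-D3(BJ)/def2-SVP: the reaction energy shifts by -4.9 kcal/mol. For this class (152 counted steps), the same change of level shifts the reaction energy by -5.1 kcal/mol in the median, by -6.3 kcal/mol to -3.9 kcal/mol in eight of ten; among those counted, this step lies inside that span. With a further step of this class in hand, the estimate of the reaction energy at B3LYP-D3(BJ)/def2-SVP is the value at B3LYP/def2-SVP less 5.1 kcal/mol, usually to within 1.2 kcal/mol (how far that span reaches from its median); the margin tells how well the one level can stand in for the other in this class, not how accurate either is. Applied to this step, the rule turns 8.9 kcal/mol into 3.8 kcal/mol (less 5.1 kcal/mol), against 4.0 kcal/mol at B3LYP-D3(BJ)/def2-SVP, a gap of 0.2 kcal/mol, inside the margin.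

How often such an estimate holds was counted on some computed cases of the class; for further cases it may hold less often.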